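Notes to self on one fork. Both paths start from the same pair of molecules, `CCO[C:9]#[CH:4]` and `C[S:8][OH:3]`, and both are a single step. In the first molecule the triple bond joins C9 and C4. C9 carries the ethoxy group through its oxygen, and C4 carries one hydrogen. In the second molecule O3 sits between S8 and H3, and S8 also carries a methyl group. Whichever way the pair combines, the same things have to happen: O3-H3 breaks, H3 ends up on a carbon, S8 ends up on the other carbon, and O3 stays on sulfur. Two bonds form and one breaks on each path, and the triple bond ends as a double bond in each product, as does the S8-O3 single bond.

The fork is only a question of which carbon takes which atom. One way is drawn as `CCO[C:9]#[CH:4].C[S:8][OH:3]>>CCO[C:9](=[CH2:4])[S@@:8](C)=[O:3]`. Here C9-S8 forms and C4-H3 forms, and the product is `[CH2:4]=[C:9](OCC)[S@@:8](C)=[O:3]`, with ethoxy and sulfur on the same carbon and a methylene end at C4. The other way is drawn as `CCO[C:9]#[CH:4].C[S:8][OH:3]>>CCO/[CH:9]=[CH:4]/[S@:8](C)=[O:3]`. Here the partners swap: C4-S8 forms and C9-H3 forms, and the product is `CCO/C=C/[S@](C)=O`, with ethoxy and sulfur on opposite carbons of the double bond.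

Open questions to keep in front of me. How far has each bond come at each transition state? How high is each barrier? Does the reaction energy separate the two products?

A note on the yardstick for bond progress: bond orders are Wiberg bond orders in the IAO basis, at B3LYP-D3(BJ)/def2-SVP.

Start with the path that puts S8 on C9. Its optimised saddle point has lengths of 1.59 Å for C4-H3 and 2.30 Å for C9-S8 and 1.08 Å for O3-H3 at the transition state of the sulfur at more substituted carbon path. On bond order, C9-S8 stands at 45% of its change in bond order, and C4-H3 stands at 24% of its change in bond order.

Now the path that puts S8 on C4. This saddle point has lengths of 1.53 Å for C9-H3 and 2.39 Å for C4-S8 and 1.11 Å for O3-H3 at the transition state of the sulfur at less substituted carbon path. Here C4-S8 stands at 43% of its change in bond order, and C9-H3 stands at 30% of its change in bond order.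

Where do these saddle points stand along their paths? In the calculation, the transition state is early in both paths.

On to the energies. Here the level is ωB97M-V/def2-TZVP//B3LYP-D3(BJ)/def2-SVP in the gas phase, energies are told in electronic energy and a barrier is measured from the separated molecules, save where something else is named. For the two heights, going from the sulfur at less substituted carbon path to the sulfur at more substituted carbon path lowers the barrier in electronic energy above the separated molecules at ωB97M-V/def2-TZVP//B3LYP-D3(BJ)/def2-SVP in the gas phase by 7.6 kcal/mol, from 15.6 kcal/mol to 8.0 kcal/mol. The sulfur at more substituted carbon path is favoured over the sulfur at less substituted carbon path, of the paths computed.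

What sets the two transition states apart? Take the breaking bond to begin with: the two paths are about the same in the O3-H3 distance and the share of its change in bond order that O3-H3 has made, all at the transition state. My attention can then go to the bonds that form.

Which of the two new bonds has come further on the path to `[CH2:4]=[C:9](OCC)[S@@:8](C)=[O:3]`? The computed structure answers directly: at the transition state of the sulfur at more substituted carbon path, C4-H3 is less advanced than C9-S8. How does the new bond to sulfur compare with the breaking bond on that path? C9-S8 is further along than O3-H3 at the transition state of the sulfur at more substituted carbon path. And how do the two bonds to the moving hydrogen compare there? At the transition state of the sulfur at more substituted carbon path, O3-H3 and C4-H3 are about equally far along.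

On the path to `CCO/[CH:9]=[CH:4]/[S@:8](C)=[O:3]`, the matching question concerns H3 between O3 and C9: C9-H3 and O3-H3 are about equally far along at the transition state of the sulfur at less substituted carbon path.

Now the product side, where the two structures are isomers: the reaction energy in electronic energy between the separate, relaxed molecules of the two sides at ωB97M-V/def2-TZVP//B3LYP-D3(BJ)/def2-SVP in the gas phase on the sulfur at less substituted carbon path, -41.2 kcal/mol, and that on the sulfur at more substituted carbon path, -40.9 kcal/mol, are about the same.

A second pair of barriers goes beside the first for later comparison: the barrier in electronic energy above the separated molecules at B3LYP-D3(BJ)/def2-SVP in the gas phase on the sulfur at less substituted carbon path, 9.6 kcal/mol, is higher than that on the sulfur at more substituted carbon path, 3.7 kcal/mol.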